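`C/[N:1]=[C:9](\c1cccc(Cl)c1)[O:5][c:2]1ccccc1`

In the reactant, N1 carries a methyl group and is drawn with a double bond to C9. C9 bears a chlorophenyl ring and a single bond to O5, and O5 holds a phenyl ring through its ipso carbon C2. The step as drawn is `C/[N:1]=[C:9](\c1cccc(Cl)c1)[O:5][c:2]1ccccc1>>C[N:1]([C:9](c1cccc(Cl)c1)=[O:5])[c:2]1ccccc1`. The step drawn here, read from left to right, is a Chapman rearrangement. Two bonds define the change in the drawing: C2-N1 forms and C2-O5 breaks, so the phenyl ring passes from O5 to N1. In the same step, O5-C9 rises to a double bond and C9-N1 drops to a single bond.

From these structures, the forecaster reasoned that N1 would act as the nucleophile toward C2. It argued that C2 would have to become tetrahedral at the transition state. The forecaster expected a high barrier because the unactivated migrating ring would delocalize the developing negative charge poorly. The forecaster reasoned that the migration was an attack of nitrogen on C2, and it expected C2-N1 to change before C2-O5. It assumed a single saddle with overlapping bond motions, and it expected a central transition state on a path of one stage.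

The calculation can now be set against these structures. Unless something else is named, an energy here is an electronic energy at B3LYP-D3(BJ)/def2-SVP in the gas phase, and a barrier is counted from the minimum at the reactant end of the path. Bond orders are Wiberg bond orders in the IAO basis and charges are IAO charges. The atom to watch along the path is C2, with its bonds to N1 and O5. At 25% of the stretch of the path in which the bonds change the electronic energy at B3LYP-D3(BJ)/def2-SVP in the gas phase is 31.7 kcal/mol above the minimum at the reactant end of the path, with C2-N1 at 2.02 Å (bond order 0.21), C2-O5 at 1.52 Å (0.82).

Where does the transition state lie? The transition state lies at 46% of the stretch of the path in which the bonds change. The blind forecast that the transition state would be central holds: judged by how far the bond changes have come, the transition state is central. The saddle point carries a barrier in electronic energy above the minimum at the reactant end of the path at B3LYP-D3(BJ)/def2-SVP in the gas phase that comes to 39.8 kcal/mol. Beside it stands a barrier in electronic energy above the minimum at the reactant end of the path at ωB97M-V/def2-TZVP//B3LYP-D3(BJ)/def2-SVP in the gas phase that comes to 40.8 kcal/mol. As to the height of the climb, the blind forecast of 42.0 kcal/mol for the barrier in electronic energy above the minimum at the reactant end of the path at B3LYP-D3(BJ)/def2-SVP in the gas phase was 2.2 kcal/mol too high. For the form of the path, the blind forecast that the path would run in one stage holds: the path runs in one stage.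

Do the two bonds at C2 change together or one after the other? C2-N1 is half changed at 46% of the stretch of the path in which the bonds change; C2-O5 is half changed at 52% of that stretch. The blind forecast that C2-N1 would change before C2-O5 along the path has the numbers leaning in its favor: they put C2-N1 ahead, though not by enough on every measure for a firm call.

The bond to look at next is C2-O5. At 96% of the stretch of the path in which the bonds change the electronic energy at B3LYP-D3(BJ)/def2-SVP in the gas phase is 4.5 kcal/mol above the minimum at the reactant end of the path, with C2-N1 at 1.50 Å (bond order 0.94), C2-O5 at 2.19 Å (0.05). The point at 96% of that stretch is not the path's end: its energy stands 22.2 kcal/mol above the minimum at the product end of the path. For the step as a whole, the calculation gives a -17.7 kcal/mol reaction energy in electronic energy between the minima at the two ends of the path at B3LYP-D3(BJ)/def2-SVP in the gas phase.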